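We begin with what the drawing gives us: `c1ccc([C:5]#[N+:4][CH2-:1])cc1.COC(=O)OC[C:3]#[CH:8]>>COC(=O)OC[C:3]1=[CH:8][C:5](c2ccccc2)=[N:4][CH2:1]1`. On C5 we see the phenyl group, on C8 a hydrogen, and on C3 a methylene carbon that carries the methoxycarbonyloxy group. Our second alkyne is `COCC[C:3]#[CH:8]`, with the methoxymethyl group on that methylene carbon, and it meets the same partner, `[CH2-:1][N+:4]#[C:5]c1ccccc1`. In both reactions C5-C8 forms and C1-C3 forms, and the new ring closes through C1, C3, C8, C5 and N4. The one change stands on a carbon next to C3, and neither group is attached to a reacting atom.

What should a change that stands one atom off do? The forecaster reasoned that the barrier would depend mostly on how well the filled frontier orbital of the dipole meets the empty orbital of the alkyne. It reasoned that the oxygen of the methoxycarbonyloxy group would pull electron density strongly from the triple bond, and that the alkyne would become a better acceptor. The forecaster argued that the ether oxygen of the other member would stand one carbon further off and would withdraw less to begin with. The forecaster expected the methoxycarbonyloxy member to have the lower barrier. The forecaster reasoned that the effect would be weakened by passing through a saturated carbon, and it guessed a figure for the gap.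

We fix our convention here: energies are given in electronic energy at ωB97M-V/def2-TZVP//B3LYP-D3(BJ)/def2-SVP in the gas phase, unless something else is named, and a barrier is counted from the separated molecules. On the ranking of the two members, the blind forecast that the methoxycarbonyloxy member would have the lower barrier holds: the barrier in electronic energy above the separated molecules at ωB97M-V/def2-TZVP//B3LYP-D3(BJ)/def2-SVP in the gas phase for the methoxycarbonyloxy member, 6.0 kcal/mol, is lower than that for the methoxymethyl member, 11.4 kcal/mol. The blind forecast of 1.5 kcal/mol for the gap by which the methoxycarbonyloxy member would lie below the other, both barriers taken in electronic energy above the separated molecules at ωB97M-V/def2-TZVP//B3LYP-D3(BJ)/def2-SVP in the gas phase, came out 3.9 kcal/mol too small. Set side by side, the barrier in electronic energy above the separated molecules at ωB97M-V/def2-TZVP//B3LYP-D3(BJ)/def2-SVP in the gas phase of the methoxycarbonyloxy member lies 5.4 kcal/mol below that of the methoxymethyl member.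

Now we look at each transition state, and for this we note that bond orders are Wiberg bond orders in the IAO basis and charges are IAO charges, at B3LYP-D3(BJ)/def2-SVP. The transition state is early in both members. The group stands next to C3. We take C1-C3 and then C5-C8. C1-C3 and C5-C8 are about equally far along at the transition state of the methoxymethyl member. Across the two members, the two members are about the same in the share of its change in bond order that C5-C8 has made, the share of its change in bond order that C1-C3 has made, the charge on C5, the charge on C1 and the charge on C3, all at the transition state. That leaves C8, the carbon at the end of the alkyne. At this atom, the charge on C8 at the transition state of the methoxycarbonyloxy member, -0.22 e, is more positive than that at the transition state of the methoxymethyl member, -0.25 e.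

The step ends in the two products, and the reaction energy in electronic energy between the separate, relaxed molecules of the two sides at ωB97M-V/def2-TZVP//B3LYP-D3(BJ)/def2-SVP in the gas phase for the methoxymethyl member, -96.6 kcal/mol, is higher than that for the methoxycarbonyloxy member, -99.1 kcal/mol. The method behind the geometries gives its own pair of barriers, and the barrier in electronic energy above the separated molecules at B3LYP-D3(BJ)/def2-SVP in the gas phase for the methoxymethyl member, 8.1 kcal/mol, is higher than that for the methoxycarbonyloxy member, 2.9 kcal/mol.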